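The diene `[CH2:9]=[CH:1]/[CH:3]=[CH:4]/C1CC1` carries a cyclopropyl group on C4, while its other terminus, C9, is an unsubstituted methylene end. In the alkene `N#C/[CH:5]=[CH:7]/Cl` the cyano group sits on C5 and the chlorine on C7. The product `N#C[C@H:5]1[CH2:9][CH:1]=[CH:3][C@H:4](C2CC2)[C@@H:7]1Cl` is a six-membered ring in which C9-C5 forms and C4-C7 forms. C1-C3 rises to a double bond, whereas C9-C1 drops to a single bond, C3-C4 drops to a single bond and C5-C7 drops to a single bond. The cyclopropyl-bearing carbon thereby ends up next to the chlorine-bearing carbon, and the cyano-bearing carbon next to the methylene carbon. At the saddle point the reacting atoms make up a ring of six atoms, in the exo arrangement.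

The forecaster reasoned that the cyano group would be the main activator of the alkene. It reasoned that the cyclopropyl group should act as a donor and bring the climb down somewhat relative to the bare parent diene. The chlorine was expected to contribute almost nothing to activation and to bring some repulsion where C4 and C7 meet. For the reaction energy, the forecaster argued that exchanging two pi bonds for two sigma bonds should release much energy. It thought that the release would be trimmed by repulsion between the neighbouring cyclopropyl group and chlorine, and that the cyano group's lost conjugation with the former alkene would trim it too.

A convention is needed at this point: unless something else is named, an energy here is an electronic energy at ωB97M-V/def2-TZVP on geometries from B3LYP-D3(BJ)/def2-SVP in the gas phase, and a barrier is counted from the separated molecules. For this saddle point the calculation finds a barrier of 18.6 kcal/mol in electronic energy above the separated molecules at ωB97M-V/def2-TZVP//B3LYP-D3(BJ)/def2-SVP in the gas phase. On the height of the climb, the blind forecast of 19.5 kcal/mol for the barrier in electronic energy above the separated molecules at ωB97M-V/def2-TZVP//B3LYP-D3(BJ)/def2-SVP in the gas phase came out 0.9 kcal/mol too high, which counts as a hit. The ring closure itself comes with a -47.6 kcal/mol reaction energy in electronic energy between the separate, relaxed molecules of the two sides at ωB97M-V/def2-TZVP//B3LYP-D3(BJ)/def2-SVP in the gas phase. The blind forecast of -36.0 kcal/mol for the reaction energy in electronic energy between the separate, relaxed molecules of the two sides at ωB97M-V/def2-TZVP//B3LYP-D3(BJ)/def2-SVP in the gas phase came out 11.6 kcal/mol too high.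

The same saddle point can be quoted in other kinds of energy. With vibrations included at their zero point, going from electronic energy to electronic energy with zero-point energy at B3LYP-D3(BJ)/def2-SVP in the gas phase raises the barrier, counted from the separated molecules, by 1.8 kcal/mol. For the thermal step that comes next, going from electronic energy to enthalpy at B3LYP-D3(BJ)/def2-SVP in the gas phase moves the barrier, counted from the separated molecules, by 0.9 kcal/mol, which counts as about the same. The free energy is another matter: going from electronic energy to free energy (harmonic, 1 atm) at B3LYP-D3(BJ)/def2-SVP in the gas phase raises the barrier, counted from the separated molecules, by 15.2 kcal/mol. The result is a barrier of 33.8 kcal/mol in free energy (harmonic, 1 atm) above the separated molecules at ωB97M-V/def2-TZVP//B3LYP-D3(BJ)/def2-SVP in the gas phase. Treating the low modes after Grimme yields a barrier of 34.4 kcal/mol in free energy (low modes after Grimme, 1 atm) above the separated molecules at ωB97M-V/def2-TZVP//B3LYP-D3(BJ)/def2-SVP in the gas phase. The standard state of a free energy for dissolved species is a fixed concentration of one mole per litre for each species, in place of a fixed gas pressure. Referred to that state, the harmonic treatment leads to a barrier of 31.9 kcal/mol in free energy (harmonic, 1 M) above the separated molecules at ωB97M-V/def2-TZVP//B3LYP-D3(BJ)/def2-SVP in the gas phase, and the treatment of the low modes after Grimme to a barrier of 32.5 kcal/mol in free energy (low modes after Grimme, 1 M) above the separated molecules at ωB97M-V/def2-TZVP//B3LYP-D3(BJ)/def2-SVP in the gas phase.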